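`C[C:7]1(C)[O:6][CH:2]=[C:5]1c1cccc(C(F)(F)F)c1>>C[C:7](C)=[C:5](c1cccc(C(F)(F)F)c1)[CH:2]=[O:6]`

`C[C:7]1(C)[O:6][CH:2]=[C:5]1C(=O)C(F)(F)F>>C[C:7](C)=[C:5](C(=O)C(F)(F)F)[CH:2]=[O:6]`

As drawn, from left to right, either reaction is a four-electron ring opening of a 2H-oxete.

The single change between the two structures is the group on C5: a benzene ring carrying a trifluoromethyl group in the 3-(trifluoromethyl)phenyl member, a trifluoroacetyl group in the trifluoroacetyl member. The rest of the two drawings is identical. Each reactant is a four-membered ring of C7, O6, C2 and C5. O6 links C7 to C2; C7 is a saturated carbon bearing two methyl groups, C2 carries one hydrogen, and C2 and C5 share the ring's double bond.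

In both reactions one bond breaks, O6-C7, and the ring opens. No bond forms between atoms that were unbonded in the reactant. In the same step, C2-C5 drops to a single bond, O6-C2 rises to a double bond, and C5-C7 rises to a double bond.

The varied group stands directly on a reacting atom: C5 is bonded to C7, one end of the broken bond. The link from C5 to the group is drawn single on both sides of the arrow. In the 3-(trifluoromethyl)phenyl member, the trifluoromethyl group sits meta to that link on the benzene ring; in the trifluoroacetyl member, it sits on the carbonyl carbon attached to C5.

Each product is an open-chain aldehyde: C2 and O6 form the aldehyde group on C5, and C7 keeps its two methyl groups. The product of the trifluoroacetyl member also holds a ketone carbonyl on C5.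

Gaps of 1.0 kcal/mol or less are left uncalled; the zero of both barriers is the reactant at its lowest located minimum; all barriers here are electronic energies in the gas phase; the energies at both levels rest on the geometries optimised at B3LYP-D3(BJ)/def2-SVP.

The 3-(trifluoromethyl)phenyl member's barrier stands at 24.2 kcal/mol and the trifluoroacetyl member's at 18.9 kcal/mol at B3LYP-D3(BJ)/def2-SVP: the two lie 5.3 kcal/mol apart, and the trifluoroacetyl member has the lower barrier.

For the 3-(trifluoromethyl)phenyl member the barrier at ωB97M-V/def2-TZVP is 28.0 kcal/mol, for the trifluoroacetyl member it is 22.4 kcal/mol; the gap is 5.6 kcal/mol, and the lower barrier is the trifluoroacetyl member's.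

Going from B3LYP-D3(BJ)/def2-SVP to ωB97M-V/def2-TZVP, the barrier of the 3-(trifluoromethyl)phenyl member moves by +3.8 kcal/mol, that of the trifluoroacetyl member by +3.5 kcal/mol; with its sign, as the trifluoroacetyl member's barrier less the 3-(trifluoromethyl)phenyl member's, the gap reads -5.3 kcal/mol and then -5.6 kcal/mol: a move of 0.3 kcal/mol.

Across 368 counted pairs of 264 reactions in this class, a single barrier moves by a median of 3.5 kcal/mol, the gap of a pair by a median of 0.3 kcal/mol, signs left aside; eight of ten gaps stay within 1.5 kcal/mol; where the gap is called at B3LYP-D3(BJ)/def2-SVP, in 296 pairs, the order holds at ωB97M-V/def2-TZVP in 279, turns in none and is too close to call in 17; this pair is one of those counted.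

For a further pair of this class, the gap at B3LYP-D3(BJ)/def2-SVP carries over to ωB97M-V/def2-TZVP as it is, within 1.5 kcal/mol in eight cases of ten; against a gap's 0.3 kcal/mol, a barrier's own median move is 3.5 kcal/mol: twice as much or more; none of these numbers says how accurate either level is.

This pair's own move of the gap, 0.3 kcal/mol, lies within the 1.5 kcal/mol that covers eight cases of ten; and the order stands: the lower barrier is the trifluoroacetyl member's at B3LYP-D3(BJ)/def2-SVP and at ωB97M-V/def2-TZVP.

How often such an estimate holds was counted on some computed cases of the class; for further cases it may hold less often.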